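`CCC[C:3](=[C:5]=[O:6])[C:9](C)=[O:2].[CH:10]#[CH:7]>>CCC[c:3]1[c:5](=[O:6])[cH:7][cH:10][o:2][c:9]1C`

`C[C:9](=[O:2])[C:3](C(F)(F)F)=[C:5]=[O:6].[CH:10]#[CH:7]>>C[c:9]1[o:2][cH:10][cH:7][c:5](=[O:6])[c:3]1C(F)(F)F`

As drawn, from left to right, either reaction is a [4+2] cycloaddition of an alpha-oxoketene with an alkyne to a 4H-pyran-4-one.

One group separates the two structures: the propyl member has a propyl group on C3, and the trifluoromethyl member has a trifluoromethyl group there. Each oxoketene contains a ketene unit, with C3 doubly bonded to C5 and C5 doubly bonded to O6. C3 also bears an acetyl group, whose carbonyl consists of C9 and O2. The partner in both reactions is ethyne, with C10 triply bonded to C7. Two bonds form, O2-C10 and C5-C7, and no pair of bonded atoms comes apart. C3-C5 drops to a single bond, O2-C9 drops to a single bond, C9-C3 rises to a double bond, and C10-C7 goes from a triple to a double bond. The changed group sits on C3, an atom of neither new bond; C3 is bonded to C5, which gains the new bond to C7, and to C9, which bears O2. Each product is a six-membered ring containing one oxygen atom and bearing a carbonyl group. The ring runs through O2, C10, C7, C5, C3 and C9. C5 holds O6 as the carbonyl oxygen, C9 holds the methyl group of the former acetyl, and C3 holds the propyl or trifluoromethyl group.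

For either member a barrier is the height above the separated molecules; the numbers compared are electronic energies at B3LYP-D3(BJ)/def2-SVP; a gap is called only where it is larger than 1.0 kcal/mol; the energies in both media rest on the geometries optimised in the gas phase. In the gas phase the calculation gives 18.2 kcal/mol for the propyl member and 15.1 kcal/mol for the trifluoromethyl member, a gap of 3.1 kcal/mol with the trifluoromethyl member as the lower. In a conductor-like polarizable continuum model of acetonitrile one finds a barrier of 20.9 kcal/mol for the propyl member and of 17.3 kcal/mol for the trifluoromethyl member, a gap of 3.6 kcal/mol with the trifluoromethyl member as the lower. Going from the gas phase to the conductor-like model of acetonitrile, the barrier of the propyl member moves by +2.7 kcal/mol, that of the trifluoromethyl member by +2.2 kcal/mol; with its sign, as the trifluoromethyl member's barrier less the propyl member's, the gap reads -3.1 kcal/mol and then -3.6 kcal/mol: a move of 0.5 kcal/mol. With 299 pairs of 216 reactions of this class counted, a gap moves by 0.4 kcal/mol in the median where a barrier moves by 2.6 kcal/mol (sizes alone), and by 0.7 kcal/mol or less in eight pairs of ten; the order that is called in the gas phase, in 196 pairs, stands in the conductor-like model of acetonitrile in 170, is turned round in 2 and is too close to call in 24; this pair is among those counted. As for a further pair of this class, the gap in the conductor-like model of acetonitrile is estimated as the gap in the gas phase, plus or minus 0.7 kcal/mol in eight cases of ten; against a gap's 0.4 kcal/mol, a barrier's own median move is 2.6 kcal/mol: twice as much or more; the 0.7 kcal/mol comes from the spread of the gaps' moves and says nothing of the error of the continuum model. With 0.5 kcal/mol, the move of this pair's gap lies within the allowance of 0.7 kcal/mol; and the order stands: the lower barrier is the trifluoromethyl member's in the gas phase and in the conductor-like model of acetonitrile.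

How often such an estimate holds was counted on some computed cases of the class; for further cases it may hold less often.

With the geometries unchanged, a better level, ωB97M-V/def2-TZVP, gives gas-phase barriers of 25.0 kcal/mol for the propyl member and 22.4 kcal/mol for the trifluoromethyl member.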